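Notes to self, starting from the drawings. The reactant is `C[O:4][C:3](C)(C)[CH:8](N)[CH2:9]N`, the product `C[O:4][CH:8](N)[C:3](C)(C)[CH2:9]N`. In the reactant the methoxy oxygen O4 sits on C3, the carbon that also carries two methyl groups. C3 is bonded to C8, which bears an amino group and one hydrogen, and C8 is bonded to C9, the methylene carbon with the other amino group. In the product O4 sits on C8, and C9 sits on C3. The link between C3 and C8 is drawn on both sides, so it stays out of the bookkeeping.

The bookkeeping itself: C3-O4 breaks and C8-C9 breaks, while C8-O4 forms and C3-C9 forms. Two groups on neighbouring carbons swap places. The reacting atoms O4, C3, C8 and C9 form a ring of four atoms at the transition state.

Before touching this case's own saddle point, what can a set of related reactions tell me?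

What makes these reactions one class: C3-C9 and C8-O4 form, and C8-C9 and C3-O4 break; one reactant molecule; the RGD1 data set, computed anew at B3LYP-D3(BJ)/def2-SVP. Nothing else is shared by rule. The numbers of the class are counted over the 57 reactions of this class from the RGD1 data set that we have computed anew, each with a path of our own that joins its two ends.

Lengths come next. How stretched are the bonds at C3 across those saddle points? For the new carbon-carbon contact the spread runs between a 10th-percentile C3-C9 length of 2.06 Å at the transition states of the class and a 90th-percentile C3-C9 length of 2.33 Å. For the departing oxygen it runs between a 10th-percentile C3-O4 length of 1.93 Å and a 90th-percentile C3-O4 length of 2.46 Å.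

What does the card say for my molecule, bond by bond? On the forming side, the class card's estimate of 2.15 Å for C3-C9 at the transition state, made without this reaction, came out 0.09 Å too short, and the class card's estimate of 2.38 Å for C8-O4 at the transition state, made without this reaction, came out 0.04 Å too short. On the breaking side, the class card's estimate of 2.23 Å for C8-C9 at the transition state, made without this reaction, came out 0.01 Å too long, and the class card's estimate of 2.17 Å for C3-O4 at the transition state, made without this reaction, came out 0.11 Å too short. The optimised saddle point of this reaction has C3-C9 at 2.24 Å and C8-O4 at 2.42 Å and C8-C9 at 2.22 Å and C3-O4 at 2.28 Å at the transition state.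

Distances alone do not say how far a bond has come. For that, by bond order is meant the Wiberg bond order in the IAO basis, at B3LYP-D3(BJ)/def2-SVP. Which of the two new bonds has come further? In the calculation, C3-C9 is further along than C8-O4 at the transition state. How does the oxygen's departure from C3 compare with its arrival at C8? Here at the transition state, C8-O4 is less advanced than C3-O4. And where on the path does the saddle point lie? By the computed structure, the transition state is central.

Now the energies. Convention, stated once: what follows is electronic energy at ωB97M-V/def2-TZVP on geometries from B3LYP-D3(BJ)/def2-SVP in the gas phase wherever nothing else is named, with each barrier counted from the minimum at the reactant end of the path.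

How high do these saddle points lie? The anchor is a median barrier of the class of 86.7 kcal/mol in electronic energy above the minimum at the reactant end of the path. Toward the top of the spread stands a 90th-percentile barrier of the class of 93.4 kcal/mol.

How good is that median as an estimator? Counted over the same set, the test yields a mean absolute error of 4.1 kcal/mol for the card's own estimate of the barrier in electronic energy (the median of the other members), each member left out in turn.

Applied to this reaction, the class card's estimate of 86.7 kcal/mol for the barrier in electronic energy above the minimum at the reactant end of the path at ωB97M-V/def2-TZVP//B3LYP-D3(BJ)/def2-SVP in the gas phase, made without this reaction, came out 4.0 kcal/mol too high.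

Last, this reaction's own energies. Between the two ends of the path the calculation finds a reaction energy of -4.7 kcal/mol in electronic energy between the minima at the two ends of the path at ωB97M-V/def2-TZVP//B3LYP-D3(BJ)/def2-SVP in the gas phase. The climb to the four-atom ring comes out as a barrier of 82.7 kcal/mol in electronic energy above the minimum at the reactant end of the path at ωB97M-V/def2-TZVP//B3LYP-D3(BJ)/def2-SVP in the gas phase.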